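The molecule under discussion is `C[Si](C)(C)/[CH:9]=[C:8](F)/[CH:3]=[CH:11]\[CH:5]=[CH:4]/[CH3:2]`. Its chain runs over seven carbons, from the methyl carbon C2, which holds the migrating hydrogen H2, to C9, which bears the trimethylsilyl group. The fluorine stands on C8, next to C9. Three double bonds, C4-C5, C11-C3 and C8-C9, alternate with single bonds along the chain. H2 therefore has two possible destinations at a distance along the same conjugated framework, and the substituents sit at or beside one of them.

Both paths begin from this molecule and break H2-C2; they part at the carbon that receives H2. The one-five hydrogen shift to ZZ-triene is drawn as `C[Si](C)(C)/C=C(F)/[CH:3]=[CH:11]\[CH:5]=[CH:4]/[CH3:2]>>C[Si](C)(C)/C=C(\F)[CH2:3]/[CH:11]=[CH:5]\[CH:4]=[CH2:2]`. Here H2-C3 forms and H2-C2 breaks. C2-C4 and C5-C11 rise to double bonds; C4-C5 and C11-C3 drop to single bonds. In this product C3 is a saturated carbon that separates the fluorinated double bond from a diene. The one-seven hydrogen shift to EZ-triene is drawn as `C[Si](C)(C)/[CH:9]=[C:8](F)/[CH:3]=[CH:11]\[CH:5]=[CH:4]/[CH3:2]>>C[Si](C)(C)[CH2:9]/[C:8](F)=[CH:3]\[CH:11]=[CH:5]/[CH:4]=[CH2:2]`. Here H2-C9 forms and H2-C2 breaks. C2-C4, C5-C11 and C3-C8 rise to double bonds; C4-C5, C11-C3 and C8-C9 drop to single bonds. In this product the silyl group stands on a saturated C9, beside an unbroken run of three double bonds.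

The forecaster reasoned that the one-five shift would bend its chain into a tight cyclic arrangement. It reasoned that the product of that shift would lose conjugation. The forecaster reasoned that the one-seven shift could coil its cis inner double bonds without much distortion. It thought that the transition state would feel part of a gain in conjugation, but it was mistaken about that gain: the one-seven shift only retains conjugation, since the reactant is already a conjugated triene. The silyl group was thought to help at C9 as the hydrogen arrives. The forecaster expected that the one-seven shift would have the lower barrier, and it guessed a size for the gap between the two.

Unless something else is named, an energy here is an electronic energy at ωB97M-V/def2-TZVP on geometries from B3LYP-D3(BJ)/def2-SVP in the gas phase, and a barrier is counted from the reactant at its lowest located minimum. The blind forecast that the one-seven hydrogen shift to EZ-triene path would have the lower barrier holds: the barrier in electronic energy above the reactant at its lowest located minimum at ωB97M-V/def2-TZVP//B3LYP-D3(BJ)/def2-SVP in the gas phase on the one-seven hydrogen shift to EZ-triene path, 26.5 kcal/mol, is lower than that on the one-five hydrogen shift to ZZ-triene path, 39.9 kcal/mol. On the size of the separation, the blind forecast of 7.0 kcal/mol for the gap by which the one-seven hydrogen shift to EZ-triene path would lie below the other, both barriers taken in electronic energy above the reactant at its lowest located minimum at ωB97M-V/def2-TZVP//B3LYP-D3(BJ)/def2-SVP in the gas phase, came out 6.4 kcal/mol too small.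

The saddle points themselves come next. By bond order is meant the Wiberg bond order in the IAO basis, by charge the IAO charge, at B3LYP-D3(BJ)/def2-SVP. Following H2 on its way to C3 gives H2-C3 at 1.46 Å and H2-C2 at 1.44 Å at the transition state of the one-five hydrogen shift to ZZ-triene path. At the transition state of the one-five hydrogen shift to ZZ-triene path, H2-C2 and H2-C3 are about equally far along. The corresponding pair on the way to C9 is H2-C9 at 1.36 Å and H2-C2 at 1.39 Å at the transition state of the one-seven hydrogen shift to EZ-triene path. H2-C2 and H2-C9 are about equally far along at the transition state of the one-seven hydrogen shift to EZ-triene path. Placed along their reaction coordinates, the transition state is central in both paths.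

The verdict between the two can now be stated: the one-seven hydrogen shift to EZ-triene path is favoured over the one-five hydrogen shift to ZZ-triene path, of the paths computed. In the calculation, the barrier in electronic energy above the reactant at its lowest located minimum at ωB97M-V/def2-TZVP//B3LYP-D3(BJ)/def2-SVP in the gas phase of the one-seven hydrogen shift to EZ-triene path lies 13.4 kcal/mol below that of the one-five hydrogen shift to ZZ-triene path.

What separates the two saddle points can be asked one question at a time. For the bond that both paths break, H2-C2 at the transition state of the one-five hydrogen shift to ZZ-triene path, 1.44 Å, is longer than that bond at the transition state of the one-seven hydrogen shift to EZ-triene path, 1.39 Å. The migrating hydrogen and its departure carbon are a separate question: the two paths are about the same in the charge on H2 and the charge on C2, all at the transition state. Turning from the saddle points to the products, the reaction energy in electronic energy between the separate, relaxed molecules of the two sides at ωB97M-V/def2-TZVP//B3LYP-D3(BJ)/def2-SVP in the gas phase on the one-seven hydrogen shift to EZ-triene path, -1.1 kcal/mol, is lower than that on the one-five hydrogen shift to ZZ-triene path, 2.4 kcal/mol. One further pair of barriers remains: the barrier in electronic energy above the reactant at its lowest located minimum at B3LYP-D3(BJ)/def2-SVP in the gas phase on the one-five hydrogen shift to ZZ-triene path, 39.4 kcal/mol, is higher than that on the one-seven hydrogen shift to EZ-triene path, 21.6 kcal/mol.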